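Notes to self on what "the barrier" means for this cycloaddition. Start with the drawings. One reactant is `FC(F)(F)[C:9]#[N+:2][O-:1]`: a chain of three reacting atoms, O1, N2 and C9, with the formal negative charge on O1, the formal positive charge on N2, and a trifluoromethyl group on C9. The other reactant is `CO[C:8]1=[CH:3]CCC1=O`: a five-membered carbon ring holding a ketone and, next to it, the double bond C3-C8. C8 carries the methoxy group and is the ring neighbour of the carbonyl carbon; C3 carries a hydrogen and is joined to a ring methylene.

The product is `CO[C@:8]12C(=O)CC[C@H:3]1[C:9](C(F)(F)F)=[N:2][O:1]2`. Reading across the arrow, two bonds form: C9-C3 forms and O1-C8 forms. C3-C8 drops to a single bond. The drawn triple bond between C9 and N2 ends up as a double bond in the product. The reacting atoms O1, N2, C9, C3 and C8 make a ring of five atoms at the transition state, and the product has the new ring fused to the old one along C3-C8. C8 ends up with four non-hydrogen neighbours, two of them oxygen atoms.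

The questions for these notes: how high is the saddle point above the two reactants? And how does that single number move when the same geometries are re-evaluated in another way?

A convention comes ahead of any energy: the level is ωB97M-V/def2-TZVP//B3LYP-D3(BJ)/def2-SVP in the gas phase and the energies are given in electronic energy, unless something else is named; a barrier is counted from the separated molecules.

With that fixed, the calculation finds a 9.7 kcal/mol barrier in electronic energy above the separated molecules at ωB97M-V/def2-TZVP//B3LYP-D3(BJ)/def2-SVP in the gas phase. That is one quotable value for this saddle point.

Now the other levels on the same structures. Side by side, the barrier in electronic energy above the separated molecules in the gas phase, always with the saddle point and the minima on both sides as optimised at B3LYP-D3(BJ)/def2-SVP, comes to 1.7 kcal/mol at B3LYP-D3(BJ)/def2-SVP, 8.8 kcal/mol at B3LYP/6-31G(d), 0.8 kcal/mol at B3LYP-D3(BJ)/6-31G(d), 6.6 kcal/mol at B3LYP-D3(BJ)/def2-TZVP and 9.7 kcal/mol at ωB97M-V/def2-TZVP.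

Next, each shift against the geometry's own level, one at a time. To begin, in electronic energy in the gas phase, the change from B3LYP-D3(BJ)/def2-SVP to B3LYP/6-31G(d)//B3LYP-D3(BJ)/def2-SVP raises the barrier, counted from the separated molecules, by 7.1 kcal/mol. Next in line, in electronic energy in the gas phase, the change from B3LYP-D3(BJ)/def2-SVP to B3LYP-D3(BJ)/6-31G(d)//B3LYP-D3(BJ)/def2-SVP moves the barrier, counted from the separated molecules, by 1.0 kcal/mol, which counts as about the same. For the remaining case, in electronic energy in the gas phase, the change from B3LYP-D3(BJ)/def2-SVP to B3LYP-D3(BJ)/def2-TZVP//B3LYP-D3(BJ)/def2-SVP raises the barrier, counted from the separated molecules, by 4.9 kcal/mol.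

Finally the medium, with the geometry untouched. There are two solvents, each in two continuum descriptions. As computed, going from the gas phase to a conductor-like polarizable continuum model of toluene at B3LYP-D3(BJ)/def2-SVP, in electronic energy, raises the barrier, counted from the separated molecules, by 1.8 kcal/mol. Then going from the gas phase to the SMD (solvation model based on density) continuum model of toluene at B3LYP-D3(BJ)/def2-SVP, in electronic energy, raises the barrier, counted from the separated molecules, by 2.5 kcal/mol. Here going from the gas phase to a conductor-like polarizable continuum model of acetonitrile at B3LYP-D3(BJ)/def2-SVP, in electronic energy, raises the barrier, counted from the separated molecules, by 3.4 kcal/mol. And going from the gas phase to the SMD (solvation model based on density) continuum model of acetonitrile at B3LYP-D3(BJ)/def2-SVP, in electronic energy, raises the barrier, counted from the separated molecules, by 3.2 kcal/mol.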